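How high is the barrier for this ring to lose carbon dioxide, and what does its transition state look like?

Let us take it slowly, starting from what the forecaster could see and what it could not. It could see the structures, the list of bonds that change, the level and the medium. It could not see any number of the calculation.

The reactant is `COc1ccc([C:7]2=[CH:6][CH2:8][O:9][C:4](=O)[CH2:5]2)cc1`, and it has a six-membered ring with one oxygen atom in it. Go round that ring with me. C7 carries the aryl ring with its para methoxy group and is doubly bonded to C6. C6 is joined to the methylene carbon C8, C8 to the ring oxygen O9, O9 to the carbonyl carbon C4, and C4 to the methylene carbon C5, which closes back on C7. The products are the diene `[CH2:8]=[CH:6][C:7](=[CH2:5])c1ccc(OC)cc1` and carbon dioxide, `O=[C:4]=[O:9]`. Reading the two sides against each other, C5-C4 breaks and C8-O9 breaks. C5-C7 rises to a double bond, C6-C8 rises to a double bond, and C7-C6 drops to a single bond. O9-C4 gains double-bond character.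

The step drawn here, read from left to right, is a retro-hetero-Diels-Alder loss of carbon dioxide from a 3,6-dihydro-2-pyranone to a diene.

Now the forecast. The forecaster reasoned that carbon dioxide was a very poor partner for a diene. It expected the aryl ring on C7 to conjugate with the developing diene. It reasoned that this conjugation would trim the barrier somewhat. From these two points the forecaster inferred a figure for the barrier. The forecaster argued that C8-O9 was the weaker and more polar of the two breaking bonds. It expected lone pairs on the oxygen atoms to assist that cleavage, and mistakenly took this to mean that C8-O9 should be the shorter bond at the transition state, though the bond that breaks more easily is usually the more stretched. The forecaster pictured C5-C4 breaking with heterolytic character toward an allylic fragment that it took, probably wrongly, to be aryl-stabilised (the aryl ring would sit on that fragment's middle carbon, where it cannot delocalise the charge), and it expected that bond to be stretched further. The forecaster concluded that the transition state should be late because both bonds would need to be far along before the diene and carbon dioxide became recognisable.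

Now to the calculation, and the energy comes first. The level is M06-2X/def2-TZVP//B3LYP-D3(BJ)/def2-SVP in the gas phase and the energies are given in electronic energy, unless something else is named; a barrier is counted from the minimum at the reactant end of the path. The step as a whole comes to a 0.3 kcal/mol reaction energy in electronic energy between the minima at the two ends of the path at M06-2X/def2-TZVP//B3LYP-D3(BJ)/def2-SVP in the gas phase. Next comes the climb itself, and five functionals speak to it. With the saddle point and the minima on both sides kept as optimised at B3LYP-D3(BJ)/def2-SVP, the barrier in electronic energy above the minimum at the reactant end of the path in the gas phase comes to 34.6 kcal/mol at B3LYP-D3(BJ)/def2-SVP, 40.1 kcal/mol at PBE0-D3(BJ)/def2-SVP, 40.4 kcal/mol at ωB97M-V/def2-TZVP, 38.2 kcal/mol at ωB97X-D/6-311+G(d,p) and 41.8 kcal/mol at M06-2X/def2-TZVP. The blind forecast of 42.0 kcal/mol for the barrier in electronic energy above the minimum at the reactant end of the path at M06-2X/def2-TZVP//B3LYP-D3(BJ)/def2-SVP in the gas phase was 0.2 kcal/mol too high, which counts as a hit.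

Let us look at the saddle point behind that climb. It has a single imaginary frequency of 398i cm-1. C5-C4 makes up 35% of the stretching of the two breaking bonds in the imaginary mode, and C8-O9 makes up 65% of the stretching of the two breaking bonds in the imaginary mode.

Take the breaking carbon-carbon bond next, with C5-C4 measuring 1.52 Å at the reactant end of the path and C5-C4 measuring 1.69 Å at the transition state. The forecast of 2.30 Å for C5-C4 was 0.61 Å too long. The breaking carbon-oxygen bond comes with C8-O9 measuring 1.43 Å at the reactant end of the path and C8-O9 measuring 2.24 Å at the transition state. The forecast of 2.05 Å for C8-O9 was 0.19 Å too short.

Lengths are one measure, and bond orders are another. By bond order is meant the Wiberg bond order in the IAO basis, by charge the IAO charge, at B3LYP-D3(BJ)/def2-SVP. The two breaking bonds show a bond order of 0.70 for C5-C4 at the transition state and a bond order of 0.26 for C8-O9. Beside them stand a bond order of 1.20 for C5-C7, a bond order of 1.55 for C6-C8 and a bond order of 1.49 for O9-C4. The ring's remaining changing bond has a bond order of 1.34 for C7-C6. C5-C4 has covered 27% of the way to its product bond order, and C8-O9 has covered 72% of the way to its product bond order. The two breaking bonds have made 50% of their change in bond order on average. Concerning the timing, along the path C5-C4 lags behind C8-O9, and along the path the bonds change in one stage. For the place of the saddle point on the path, the blind forecast that the transition state would be late does not hold: this is a central transition state.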